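`C/[CH:9]=[CH:6]/[CH:2]=[CH:5]/C#N.CN(C)C(=O)[C:1]#[CH:4]`

The ring in which the bonds change has six atoms, C9, C6, C2, C5, C1 and C4, and the reaction as drawn shows where they come from: `C/[CH:9]=[CH:6]/[CH:2]=[CH:5]/C#N.CN(C)C(=O)[C:1]#[CH:4]>>CN(C)C(=O)[C:1]1=[CH:4][C@@H:9](C)[CH:6]=[CH:2][C@H:5]1C#N`. C9, which bears the methyl group, and C5, which bears the cyano group, are the two ends of the diene `C/[CH:9]=[CH:6]/[CH:2]=[CH:5]/C#N`. C1, which bears the dimethylamide group, and C4, which bears a hydrogen, are the two carbons of the alkyne `[CH:4]#[C:1]C(=O)N(C)C`. Two bonds form, C9-C4 and C5-C1. C6-C2 rises to a double bond, while C9-C6 and C2-C5 each drop to a single bond. The triple bond C4-C1 stays in the product as a double bond. The step drawn here, read from left to right, is a Diels-Alder reaction with an alkyne as the dienophile. Turning an acyl group about its bond to the alkyne carbon can give more than one saddle point, and only one of them is given here, so its barrier is not shown to be the lowest; a check of eight reactions of amide, aldehyde, trifluoromethyl ketone and diester alkynes (b3lyp-d3bj with def2-svp, up to five starts each) found two to four, the two lowest about the same in height on six, close on two.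

What, then, is the barrier of this step? From which starting point is it counted, and what becomes of the number when the method applied to the same structures changes? Throughout, energies are given in electronic energy at ωB97M-V/def2-TZVP//B3LYP-D3(BJ)/def2-SVP in the gas phase and a barrier is counted from the separated molecules, unless something else is named. For the saddle point of this step, the calculation arrives at a 17.9 kcal/mol barrier at ωB97M-V/def2-TZVP//B3LYP-D3(BJ)/def2-SVP in the gas phase, in electronic energy, above the separated molecules.

Beside the separated molecules stands a second starting point, the complex that the two partners form. From that minimum the same saddle point has a 24.4 kcal/mol barrier at ωB97M-V/def2-TZVP//B3LYP-D3(BJ)/def2-SVP in the gas phase, in electronic energy, above the complex of the two partners. How far apart do the two zeros lie at the level of the geometries? Counted from the complex of the two partners the barrier in electronic energy at B3LYP-D3(BJ)/def2-SVP in the gas phase is 9.0 kcal/mol higher than counted from the separated molecules. One caution: in a basis of this size each partner borrows the other's basis functions once the two are close, which lowers the complex and the transition state by a few kcal/mol against the separated molecules (basis-set superposition).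

The next question keeps the structures and changes the method applied to them. Set side by side, with the saddle point and the minima on both sides kept as optimised at B3LYP-D3(BJ)/def2-SVP, the barrier in electronic energy above the separated molecules in the gas phase comes to 11.7 kcal/mol at B3LYP-D3(BJ)/def2-SVP, 15.9 kcal/mol at M06-2X/6-311+G(d,p), 10.3 kcal/mol at PBE0-D3(BJ)/def2-SVP, 18.0 kcal/mol at ωB97X-D/6-311+G(d,p) and 17.9 kcal/mol at ωB97M-V/def2-TZVP. How far does each single-point method move the barrier away from the method of the optimisation? With B3LYP-D3(BJ)/def2-SVP as the reference, M06-2X/6-311+G(d,p)//B3LYP-D3(BJ)/def2-SVP gives a barrier, counted from the separated molecules, that is 4.2 kcal/mol higher, in electronic energy in the gas phase. Likewise, with B3LYP-D3(BJ)/def2-SVP as the reference, PBE0-D3(BJ)/def2-SVP//B3LYP-D3(BJ)/def2-SVP gives a barrier, counted from the separated molecules, that is 1.4 kcal/mol lower, in electronic energy in the gas phase. In the same way, with B3LYP-D3(BJ)/def2-SVP as the reference, ωB97X-D/6-311+G(d,p)//B3LYP-D3(BJ)/def2-SVP gives a barrier, counted from the separated molecules, that is 6.3 kcal/mol higher, in electronic energy in the gas phase.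

Last come the continuum models, two for each of two solvents. At B3LYP-D3(BJ)/def2-SVP, in electronic energy, a conductor-like polarizable continuum model of toluene in place of the gas phase raises the barrier, counted from the separated molecules, by 1.3 kcal/mol, and at B3LYP-D3(BJ)/def2-SVP, in electronic energy, the SMD (solvation model based on density) continuum model of toluene in place of the gas phase raises the barrier, counted from the separated molecules, by 1.7 kcal/mol. Likewise, at B3LYP-D3(BJ)/def2-SVP, in electronic energy, a conductor-like polarizable continuum model of acetonitrile in place of the gas phase raises the barrier, counted from the separated molecules, by 2.3 kcal/mol, and at B3LYP-D3(BJ)/def2-SVP, in electronic energy, the SMD (solvation model based on density) continuum model of acetonitrile in place of the gas phase raises the barrier, counted from the separated molecules, by 2.1 kcal/mol.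

Beyond the saddle point the path runs on to the ring of `C[C@H]1C=C[C@@H](C#N)C(C(=O)N(C)C)=C1`. The step ends with a -52.9 kcal/mol reaction energy at ωB97M-V/def2-TZVP//B3LYP-D3(BJ)/def2-SVP in the gas phase, in electronic energy, between the minima at the two ends of the path. The method of the optimisation returns a -49.4 kcal/mol reaction energy at B3LYP-D3(BJ)/def2-SVP in the gas phase, in electronic energy, between the minima at the two ends of the path.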